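How far along its path does the saddle point of this step lie, and where does that stand among steps of its kind?

The groups on and next to the reacting atoms can be read off the reaction as drawn, `[CH:3]#[N+:1][O-:5].CC(=O)/[CH:8]=[CH:6]/C(F)(F)F>>CC(=O)[C@@H:8]1[O:5][N:1]=[CH:3][C@H:6]1C(F)(F)F`. The alkene `CC(=O)/[CH:8]=[CH:6]/C(F)(F)F` carries one hydrogen and one group on each of its two carbons. C8 bears an acetyl group, whose carbonyl carbon is bonded directly to C8. C6 bears a trifluoromethyl group, whose carbon holds three fluorine atoms. The nitrile oxide `[CH:3]#[N+:1][O-:5]` carries one hydrogen on C3 and no other group. Its three heavy atoms form a chain: C3 is triply bonded to N1, and N1 is singly bonded to O5. N1 carries a formal positive charge, and O5 carries a formal negative charge.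

As drawn, from left to right, this step is a 1,3-dipolar cycloaddition of a nitrile oxide to an alkene.

Each end of the chain meets one carbon of the double bond: C3 meets C6, and O5 meets C8. Two bonds form, C3-C6 and O5-C8, and no bond breaks. C3-N1 drops to a double bond. C6-C8 drops to a single bond. N1-O5 is drawn as a single bond on both sides of the arrow. Both new bonds belong to this one step, which leads from the two partners straight to the product.

The product `CC(=O)[C@@H:8]1[O:5][N:1]=[CH:3][C@H:6]1C(F)(F)F` holds a ring of five atoms, running C8, O5, N1, C3, C6 and back to C8, and it carries no formal charge. In that ring, C8 is bonded to O5, to C6, to the acetyl group and to its hydrogen. C6 is bonded to C3, to C8, to the trifluoromethyl group and to its hydrogen. C3 keeps its hydrogen. C8 and C6 are both drawn as stereocentres. The acetyl group and the trifluoromethyl group change none of their own bonds. At the saddle point the reacting atoms form a ring of five atoms, and the carbonyl of the acetyl group is s-cis to the reacting C6-C8 double bond.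

At B3LYP-D3(BJ)/def2-SVP in the gas phase: electronic energies, counted from the complex of the two partners; a bond's progress is the share made of its change in Wiberg bond order between the path's two ends. 11.5 kcal/mol is the barrier, -36.1 kcal/mol the reaction energy. At the saddle point C3-C6 measures 2.17 Å (bond order 0.32) and O5-C8 measures 2.38 Å (bond order 0.20). 26%: so far, on the mean, the two forming bonds have come at the saddle point; over 1,461 steps of the class, computed alike, the median is 26%, and the middle eight tenths run from 21% to 31%: this step lies inside that span. Up to a reaction energy of -34.6 kcal/mol, their median, these steps make up the more downhill half, with saddle points at a median of 24%; the other half at 29%: in this class the bonds have come less far at the saddle points of the more downhill steps; this step is of the more downhill half. Three classes computed alike, in the order of their median reaction energies, each with that median and with the median of how far the bonds have come at its saddle points: this step's own class, 1,461 steps: -34.6 kcal/mol, 26%; 162 steps of the kind a [3,3]-sigmatropic rearrangement of an allylic cyanate or thiocyanate to an isocyanate or isothiocyanate: -29.8 kcal/mol, 38%; 42 steps of the kind a Chugaev elimination: +2.6 kcal/mol, 45%. Within 5 points of the median of this step's class: there lie eight of ten or more of its steps, and so much a next step of the class has to allow for; less far the more downhill that next step is. On the same geometries the more reliable ωB97M-V/def2-TZVP puts this step's reaction energy about 6 kcal/mol lower than B3LYP-D3(BJ)/def2-SVP does, which would make it about -42 kcal/mol. At ωB97M-V/def2-TZVP the median reaction energy for this step's class would be about -45 kcal/mol in place of -34.6 kcal/mol.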